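`CCC[C:9]1=[C:8](OC)[CH2:1][N:3]=[N:2][CH2:5]1`

Look at C1-N3 and C5-N2 in `CCC[C:9]1=[C:8](OC)[CH2:1][N:3]=[N:2][CH2:5]1>>CCC[C:9]([C:8](OC)=[CH2:1])=[CH2:5].[N:3]#[N:2]`: those are the two bonds that have to break, and no new bond joins atoms that were unconnected on the left. As drawn, from left to right, this step is a retro-Diels-Alder loss of dinitrogen from a 3,6-dihydropyridazine to a diene.

What do you have on the left? You have one molecule, `CCC[C:9]1=[C:8](OC)[CH2:1][N:3]=[N:2][CH2:5]1`, and you can walk its six-membered ring from C9 to C8, on to C1, N3, N2 and C5, and back to C9. That ring holds two double bonds, C8-C9 and N2-N3. Between them stand two methylene carbons: C1 links C8 to N3, and C5 links C9 to N2.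

What sits on the reacting atoms beyond the ring? C8 bears a methoxy group and C9 bears a propyl chain. C1 and C5 carry two hydrogens each, and the two nitrogens carry nothing beyond their ring bonds.

And what do you have on the right? There are two molecules, and neither has a ring. N2 and N3 leave as dinitrogen, `[N:3]#[N:2]`, in which N2-N3 rises to a triple bond and each nitrogen is bonded to the other alone. The carbon skeleton remains as the open-chain diene `[CH2:5]=[C:9](CCC)[C:8](=[CH2:1])OC`. In it, C1-C8 rises to a double bond, C9-C5 rises to a double bond, and C8-C9 drops to a single bond. C1 and C5 are now methylene ends, with the methoxy group still on C8 and the propyl chain still on C9.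

The geometries come from B3LYP-D3(BJ)/def2-SVP; the barriers, electronic energies in the gas phase, count from the reactant at its lowest located minimum. From M06-2X/def2-TZVP to ωB97M-V/def2-TZVP this step's barrier goes from 12.2 kcal/mol to 13.3 kcal/mol: by +1.1 kcal/mol. Eight of ten of the 326 steps of its class computed alike show a move between +0.9 kcal/mol and +1.5 kcal/mol, with a median of +1.1 kcal/mol: this step lies inside that span. For a next step of this class computed alike: add the class's median to the barrier at M06-2X/def2-TZVP and allow for 0.4 kcal/mol: so near the sum came to the barrier at ωB97M-V/def2-TZVP in eight of ten or more of these steps. Tried on this step: 13.3 kcal/mol expected, 13.3 kcal/mol found at ωB97M-V/def2-TZVP: off by 0.0 kcal/mol, inside the allowance.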